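A: What does this step do to its bonds, and how high a barrier comes with it?

B: Start from the groups on the drawing, `[H]/[N:1]=[C:2](\C)C(C)(C)[C:9](O)([OH:8])[CH3:3]>>CC(C)([C:2](C)([NH2:1])[CH3:3])[C:9](O)=[O:8]`. C2 and C9 are both bonded to one central carbon, and that carbon bears two methyl groups. C2 carries a further methyl group and is joined by a double bond to N1, which bears one hydrogen. C9 has four neighbours: that central carbon, the methyl carbon C3, the oxygen O8, which bears H8, and a second hydroxyl group.

Sorted by what happens to the bonds, this step stands with steps that start from one molecule, from a public data set, recomputed at one level, in which likewise a carbon-carbon bond forms, a hydrogen-nitrogen bond forms, a carbon-carbon bond breaks, a hydrogen-oxygen bond breaks, a carbon-oxygen single bond becomes a double bond and a carbon-nitrogen double bond becomes a single bond. The sorting looks at the changing bonds and at which of them share an atom, at nothing beyond in the molecule; the members hold up to 10 non-hydrogen atoms.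

Now read those changes on the named atoms. The carbon that changes partners is C3, the methyl carbon on C9: C9-C3 breaks and C3-C2 forms. The hydrogen that changes partners is H8, from the hydroxyl group at O8: O8-H8 breaks and N1-H8 forms. C9-O8 rises to a double bond, and C2-N1 drops to a single bond. This is one step from one molecule, with a single saddle point between the two ends. At that saddle point the reacting atoms C3, C2, N1, H8, O8 and C9 form a ring of six atoms.

The product, `C[C:2]([CH3:3])([NH2:1])C(C)(C)[C:9](=[O:8])O`, is new at two places. C2 now has four neighbours and bears two methyl groups and an amino group, whose nitrogen N1 holds the former H8. C9 now has three neighbours and is the carbon of a carboxylic acid group, with O8 as its carbonyl oxygen.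

Both barriers count from the minimum at the reactant end of the path, at B3LYP-D3(BJ)/def2-SVP, with geometries and harmonic frequencies of that level, as an ideal gas at 298.15 K and 1 atm; in this class one molecule passes through the saddle point. Three terms lead from the electronic barrier to the free energy of activation: zero-point energy, thermal enthalpy, and minus the temperature times the entropy, each as a change. -4.2 kcal/mol: that is the correction of this step, whose barrier is 53.1 kcal/mol in electronic energy and 48.9 kcal/mol in free energy. One molecule keeps its translation and nearly all its rotation: the entropy term alone comes to -1.3 kcal/mol. Counted over 30 of the class's steps, the correction has a median of -2.8 kcal/mol; the middle four fifths reach from -4.2 kcal/mol to -1.8 kcal/mol; the step told here lies at the lower end of that range. An estimate for a further step of the class: its electronic barrier with 2.8 kcal/mol taken off, give or take 1.4 kcal/mol; at least four counted steps in five bear that out. What the median correction gives here, 50.3 kcal/mol, misses the computed 48.9 kcal/mol by 1.4 kcal/mol: inside the margin.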